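`[CH3:7][C:10]1([CH3:1])[C@@H:9]([C@@H:8]([NH2:12])[C@H:2]([C@@H:4]([O:3]1)[O:6]c1ccc2cc(c(oc2c1C)=O)NC(c1ccccc1)=O)[OH:11])[O:5]C`

The part that moves is the ring C9-C10-O3-C4-C2-C8, in which O3 links C4, the acetal carbon bearing the coumarin through O6, to C10, the quaternary carbon bearing the methyl groups C1 and C7: `[CH3:7][C:10]1([CH3:1])[C@@H:9]([C@@H:8]([NH2:12])[C@H:2]([C@@H:4]([O:3]1)[O:6]c1ccc2cc(c(oc2c1C)=O)NC(c1ccccc1)=O)[OH:11])[O:5]C`. What happens here is a tetrahydropyran ring leaving its chair. Around the ring, C2 carries the hydroxyl O11, C8 the amino group N12 and C9 the methoxy oxygen O5. The neural network potential OrbMol v2 yielded both energies and geometries. In the chair, O5 on C9 is axial, C1 on C10 is axial, C7 on C10 is equatorial, O6 on C4 is equatorial, O11 on C2 is equatorial and N12 on C8 is axial. The path starts from this chair, which need not be the lower one.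

The forecaster judged the starting chair already strained, with the methyl C1 and the amino N12 on the same face and pressing on each other across C9. The other methyl, C7, looked gauche to O5 and, mistakenly, to the ring (being equatorial, it is anti to C8 and C4), so C10 seemed crowded in any shape. The forecaster also noted that the equatorial O6 gave the acetal no stabilisation in the chair, and that a twist form could gain some by swinging O6 toward a pseudoaxial position. The hydrogen bond between O11 and N12 seemed worth keeping in the gas phase, and the twist form appeared able to retain it or trade it for a contact between N12 and O5. Starting from an unsubstituted pyran ring, the forecaster reasoned that release of the clash between methyl and amine would bring down both the barrier and the end point. Eclipsing around C9-C10 at the quaternary carbon seemed to offset part of that gain at the barrier, and the twist-boat was judged to recover part of the usual penalty, though not all of it.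

The potential approximates ωB97M-V with def2-TZVPD. The ring begins as a chair and finishes as a twist-boat. Gas-phase electronic energy is meant, measured from the first minimum, save where noted. The path from the chair to the twist-boat crosses a barrier of 6.0 kcal/mol in electronic energy. The barrier comes from one starting conformer. The guess of 8.5 kcal/mol for the barrier in electronic energy turned out 2.5 kcal/mol too high. The same crossing costs a free energy barrier of 6.1 kcal/mol at 298 K (low modes treated after Grimme). Counted from the start, the final form is 2.4 kcal/mol higher in electronic energy. The guess of 3.5 kcal/mol for the end minus the start in electronic energy ended up 1.1 kcal/mol too high. In free energy at 298 K, end minus start is 2.2 kcal/mol. The twist-boat is held by a barrier of 3.6 kcal/mol in electronic energy for the way back. At the saddle point the total pucker of the ring comes to 0.56 Å; it is 0.55 Å in the chair and 0.70 Å in the twist-boat. Other ways out of this chair, and the other chair, were not computed.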